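Notes to self on the silyl azide plus acrylamide step. On seeing the structures, the forecaster thought of a thermal cycloaddition in which both partners would have to deform. The forecaster reasoned that the barrier should be set by that deformation and by the match of the frontier orbitals. It reasoned that the amide group would pull electron density out of the alkene, and that the unsubstituted end carbon should become the electrophilic site. The forecaster judged that the silyl group would make its nitrogen somewhat less available. The forecaster concluded that the barrier should sit in the usual range for azides with mildly activated alkenes. For the geometry, the forecaster expected the new bond to the end carbon to be the shorter of the two. The bond to the amide-bearing carbon was expected to be the longer one. The forecaster argued that both partners would have to bend and pyramidalize while the new bonds would still be long, so it expected a central transition state.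

Now the bookkeeping from the drawn structures. The labelled reaction is `C[Si](C)(C)[N:6]=[N+:2]=[N-:1].NC(=O)[CH:7]=[CH2:8]>>C[Si](C)(C)[N:6]1[N:2]=[N:1][C@@H:7](C(N)=O)[CH2:8]1`. For names, partner A is `C[Si](C)(C)[N:6]=[N+:2]=[N-:1]`, which bears N1, N2 and N6, and partner B is `[CH2:8]=[CH:7]C(N)=O`, which bears C7 and C8. N6 carries the trimethylsilyl group and C7 carries the amide group. N6-C8 forms and N1-C7 forms, so a ring closes. The product `C[Si](C)(C)N1C[C@H](C(N)=O)N=N1` holds a five-membered ring made of three nitrogens and two carbons. In the calculation the path has a single stage.

Geometry of the saddle point next. The optimised structure has N6-C8 measuring 2.01 Å at the transition state. On this bond, the forecast of 2.15 Å for N6-C8 came out 0.14 Å too long, which counts as a hit. The other new contact shows up as N1-C7 measuring 2.19 Å. The forecast of 2.30 Å for N1-C7 came out 0.11 Å too long, which counts as a hit. For reference, the ring at the end of the path has N6-C8 measuring 1.47 Å at the product end of the path and N1-C7 measuring 1.49 Å.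

How far have the bonds come at that point? A convention to keep in mind: the charges are IAO charges and the bond orders are of Wiberg's kind, in the IAO basis, at B3LYP-D3(BJ)/def2-SVP. The computed values are an N6-C8 bond order of 0.44 at the transition state and an N1-C7 bond order of 0.35. Within the azide and the alkene I note an N6-N2 bond order of 1.44, an N2-N1 bond order of 2.10 and a C8-C7 bond order of 1.47. As a single figure, on average the two forming bonds stand at 40% of their change in bond order. Position along the path: the blind forecast that the transition state would be central holds: the transition state is central.

What does the deformation cost? Convention for the energies: energies are given in electronic energy at ωB97M-V/def2-TZVP//B3LYP-D3(BJ)/def2-SVP in the gas phase, unless something else is named, and a barrier is counted from the complex of the two partners. Splitting the saddle point into its two fragments, the electronic distortion energy of partner A at B3LYP-D3(BJ)/def2-SVP in the gas phase, 25.0 kcal/mol, is larger than that of partner B, 8.3 kcal/mol. Set against that stands an electronic interaction energy of -22.4 kcal/mol between the two distorted partners at the transition state at B3LYP-D3(BJ)/def2-SVP in the gas phase. For the orbitals, the gap from the HOMO of partner A to the LUMO of partner B at B3LYP-D3(BJ)/def2-SVP, 6.1 eV, is smaller than the gap from the HOMO of partner B to the LUMO of partner A at B3LYP-D3(BJ)/def2-SVP, 6.9 eV. The ring closure itself comes with a reaction energy in electronic energy between the minima at the two ends of the path at ωB97M-V/def2-TZVP//B3LYP-D3(BJ)/def2-SVP in the gas phase that comes to -18.8 kcal/mol. Counting from the free molecules, the calculation finds a barrier in electronic energy above the separated molecules at B3LYP-D3(BJ)/def2-SVP in the gas phase that comes to 11.0 kcal/mol. The number I want to remember is a barrier in electronic energy above the complex of the two partners at ωB97M-V/def2-TZVP//B3LYP-D3(BJ)/def2-SVP in the gas phase that comes to 24.2 kcal/mol. As for the height of the climb, the blind forecast of 19.0 kcal/mol for the barrier in electronic energy above the complex of the two partners at ωB97M-V/def2-TZVP//B3LYP-D3(BJ)/def2-SVP in the gas phase came out 5.2 kcal/mol too low.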